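`[cH:6]1[cH:9][n:3][n:2][cH:8][n:4]1.COC(=O)[CH:5]=[CH2:1]`

Two bonds to make, C9-C1 and C8-C5, in `[cH:6]1[cH:9][n:3][n:2][cH:8][n:4]1.COC(=O)[CH:5]=[CH2:1]>>COC(=O)[C@@H:5]1[C@H:8]2[N:2]=[N:3][C@H:9]([CH:6]=[N:4]2)[CH2:1]1`. The step drawn here, read from left to right, is a Diels-Alder reaction of an azine with an alkene.

The azine is the triazine `[cH:6]1[cH:9][n:3][n:2][cH:8][n:4]1`, a six-membered ring of three carbons and three nitrogens. The alkene is methyl acrylate, `[CH2:1]=[CH:5]C(=O)OC`. In the labelled drawing the triazine runs C6, C9, N3, N2, C8, N4 and back to C6. C8 sits between the nitrogens N2 and N4, C9 sits between N3 and C6, and each of the two carries one hydrogen. On the alkene, C1 is the methylene end, and C5 carries one hydrogen and the methyl ester group. The product `COC(=O)[C@H:5]1[CH2:1][C@H:9]2[CH:6]=[N:4][C@@H:8]1[N:2]=[N:3]2` is a bicycle with C8 and C9 as bridgeheads, joined by three bridges: N2 and N3, N4 and C6, C5 and C1. No drawn bond breaks outright. C1-C5 drops to a single bond. C9-N3, N2-C8, C8-N4 and C6-C9 each drop to a single bond. N3-N2 rises to a double bond, and C6-N4 rises to a double bond.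

A reaction energy is the difference between the separate, relaxed molecules of the two sides; the energies are electronic, in the gas phase; one set of geometries, optimised at B3LYP-D3(BJ)/def2-SVP, serves both levels. This step's reaction energy reads -16.7 kcal/mol at M06-2X/def2-TZVP and -19.3 kcal/mol at ωB97M-V/def2-TZVP: a shift of -2.6 kcal/mol. In this class, with 586 steps counted, the shift has a median of -3.1 kcal/mol, eight of ten from -3.7 kcal/mol to -2.6 kcal/mol; this step, one of those counted, lies at the upper end of that span. Given a further step of the class, take 3.1 kcal/mol off its reaction energy at M06-2X/def2-TZVP to estimate the one at ωB97M-V/def2-TZVP, give or take 0.6 kcal/mol (how far the span above reaches from its median); the margin is on the shift between the two levels alone, not on how accurate either level is. On this step: -16.7 kcal/mol less 3.1 kcal/mol gives -19.8 kcal/mol, against -19.3 kcal/mol at ωB97M-V/def2-TZVP; 0.5 kcal/mol apart, inside the margin.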